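On the left stands `C[C:2]1=[CH:9][CH2:3][CH:4]=[C:8](Cc2ccccc2)[CH2:7]1`, a six-membered ring with a methyl group on C2 and, on C8, a benzyl group, whose methylene carbon bears a phenyl ring; on the right stand `C[c:2]1[cH:9][cH:3][cH:4][c:8](Cc2ccccc2)[cH:7]1` and `[H][H]`. As drawn, from left to right, this step is a loss of dihydrogen from a cyclohexa-1,4-diene to an arene. In the reactant ring, C9-C2 and C8-C4 are drawn double, while C3-C9, C3-C4, C2-C7 and C7-C8 are drawn single. The reacting carbons, C3 and C7, each bear two hydrogens: H3 and one other on C3, H7 and one other on C7. The neighbours of C7 are C2 and C8, the two ring carbons that carry the methyl and benzyl groups. The neighbours of C3 are C9 and C4, each of which bears one hydrogen. On the product side, the arene is a benzene ring in which C3 and C7 each bear one hydrogen, and its six ring bonds are drawn alike. Beside it stands dihydrogen, made up of H3 and H7. The new bond is H3-H7. The bonds that are gone are C3-H3 and C7-H7. By reaction energy is meant the difference between the separate, relaxed molecules of the two sides; the energies are electronic, in the gas phase; one set of geometries, optimised at B3LYP-D3(BJ)/def2-SVP, serves both levels. For this step the calculation gives a reaction energy of 1.2 kcal/mol at B3LYP-D3(BJ)/def2-SVP and of -0.8 kcal/mol at B3LYP-D3(BJ)/def2-TZVP; the shift is -2.0 kcal/mol; the two levels give the reaction energy opposite signs. Over 117 counted steps of this class, the median shift is -1.9 kcal/mol, with eight of ten between -2.1 kcal/mol and -1.6 kcal/mol; among those counted, this step lies inside that span. Given a further step of the class, take 1.9 kcal/mol off the value at B3LYP-D3(BJ)/def2-SVP, and the result estimates its reaction energy at B3LYP-D3(BJ)/def2-TZVP; the margin is 0.3 kcal/mol, that span's farthest reach from its median; it is the shift's spread that the margin measures: how near either level comes to the true value is another matter. Applied to this step, the rule turns 1.2 kcal/mol into -0.7 kcal/mol (less 1.9 kcal/mol), where B3LYP-D3(BJ)/def2-TZVP gives -0.8 kcal/mol, a gap of 0.1 kcal/mol, inside the margin. On the same geometries the more reliable ωB97M-V/def2-TZVP gives this step a reaction energy of +3.8 kcal/mol. In electronic energy the step is therefore uphill, not downhill.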